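The forecaster had the two drawn structures, the list of bonds that change, the method and the medium, and nothing else. No energy, no distance and no bond order from the calculation was available to it.

The open chain is `C/[N:9]=[C:4](C)\[CH:7]=[CH:6]/N` and the ring product is `C[C:4]1=[CH:7][CH:6](N)[N:9]1C`. In the chain, N9 carries a methyl group and is doubly bonded to C4, which carries the other methyl group. C4 is joined to C7, C7 is doubly bonded to C6, and C6 bears the amino group. The two ends of the chain are N9 and C6, so joining them closes a ring of four atoms. C6-N9 forms. C7-C6 drops to a single bond, C4-C7 rises to a double bond, and C4-N9 drops to a single bond. In the product C6 is saturated and still holds its amino group.

The forecaster reasoned that the amino group at one end and the imine at the other stabilise the open chain through conjugation. It reasoned that the ring gives this up, since C6 becomes saturated there. The small ring with its double bond should also be costly to build, so the closure was expected to be endothermic. From that the forecaster inferred a late transition state, with the new bond expected to be already fairly short. The forecaster thought that the small size of nitrogen and its lone pair would help the ends approach, which should shorten the distance further. For the barrier, the forecaster argued that the lost conjugation and the cost of the ring would put it above that of ordinary ring closures giving relaxed rings.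

Now the optimised saddle point, where the reacting atoms make a ring of four. It has a single imaginary frequency of 590i cm-1, and the path runs in one stage. The distance between the chain ends comes next: the structure shows C6-N9 measuring 2.33 Å at the transition state, against C6-N9 measuring 1.53 Å at the product end of the path. On that distance, the blind forecast of 2.02 Å for C6-N9 at the transition state was 0.31 Å too short.

How far has the bonding moved at this point? A word on definitions: the charges are IAO charges and the bond orders are of Wiberg's kind, in the IAO basis, at B3LYP-D3(BJ)/def2-SVP. The new contact shows a C6-N9 bond order of 0.39 at the transition state, and C6-N9 has covered 40% of the way to its product bond order. Along the chain the calculation finds a C7-C6 bond order of 1.18, a C4-C7 bond order of 1.57 and a C4-N9 bond order of 1.29. The blind forecast that the transition state would be late does not hold: this is an early transition state.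

That leaves the energies, and for these what follows is electronic energy at ωB97M-V/def2-TZVP on geometries from B3LYP-D3(BJ)/def2-SVP in the gas phase wherever nothing else is named, with each barrier counted from the minimum at the reactant end of the path. The closure has a reaction energy of 15.4 kcal/mol in electronic energy between the minima at the two ends of the path at ωB97M-V/def2-TZVP//B3LYP-D3(BJ)/def2-SVP in the gas phase. The climb to the saddle point comes out as a 62.3 kcal/mol barrier in electronic energy above the minimum at the reactant end of the path at ωB97M-V/def2-TZVP//B3LYP-D3(BJ)/def2-SVP in the gas phase. Against this figure, the blind forecast of 37.0 kcal/mol for the barrier in electronic energy above the minimum at the reactant end of the path at ωB97M-V/def2-TZVP//B3LYP-D3(BJ)/def2-SVP in the gas phase was 25.3 kcal/mol too low.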